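Exam question: which bonds change in `COC(=O)c1cccc([C:4]#[N+:6][S-:9])c1.[CH2:3]=[CH2:5]>>COC(=O)c1cccc([C:4]2=[N:6][S:9][CH2:5][CH2:3]2)c1`, and what does the calculation give for the barrier of this step?

C4-C3 and S9-C5 have to be made, and C4-N6 and C3-C5 each give up one bond order while their atoms stay joined. The step drawn here, read from left to right, is a 1,3-dipolar cycloaddition of a nitrile sulfide to an alkene.

One molecule, `COC(=O)c1cccc([C:4]#[N+:6][S-:9])c1`, is a benzene ring with two groups in a meta relation: a methyl ester group and the nitrile sulfide unit. One ring carbon lies between the carbon bearing the ester group and the carbon bearing C4. The unit is a chain of three atoms, C4, N6 and S9. C4 is bonded to the ring carbon and joined to N6 by a triple bond. N6 carries a formal positive charge and is bonded to S9, which ends the chain and carries a formal negative charge. C4 has no hydrogen, and S9 bears no substituent. The other molecule, `[CH2:3]=[CH2:5]`, is ethene: C3 and C5 are two methylene ends joined by a double bond, with only hydrogen on each carbon.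

The two ends of the chain take up the two ends of ethene: C4-C3 is a new bond at the carbon end, and S9-C5 is a new bond at the sulfur end. C4-N6 drops to a double bond, and C3-C5 drops to a single bond. The product, `COC(=O)c1cccc([C:4]2=[N:6][S:9][CH2:5][CH2:3]2)c1`, has a new ring of five members, made of C4, N6, S9, C5 and C3. In it C4 bears the aryl ring, and N6 and S9 carry no formal charge.

Counted from the separated molecules: electronic energies, gas phase, geometries from B3LYP-D3(BJ)/def2-SVP throughout. The barrier of this step: 3.4 kcal/mol at B3LYP-D3(BJ)/def2-SVP; 7.7 kcal/mol at ωB97M-V/def2-TZVP; the move, +4.3 kcal/mol. Eight of ten of the 453 steps of its class computed alike show a move between +4.1 kcal/mol and +6.2 kcal/mol, with a median of +5.1 kcal/mol: this step lies inside that span. For a next step of this class computed alike: add the class's median to the barrier at B3LYP-D3(BJ)/def2-SVP and allow for 1.1 kcal/mol: so near the sum came to the barrier at ωB97M-V/def2-TZVP in eight of ten or more of these steps. For this step the sum is 8.5 kcal/mol and the barrier at ωB97M-V/def2-TZVP 7.7 kcal/mol: 0.8 kcal/mol apart, within the allowance.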